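Think of what the forecaster had on the desk: the two structures, the bonds that change, the level and the medium. It could see no number from the calculation, neither an energy nor a distance. You get the same view of the structures: `C[C:8](=O)[O:1]/[C:2](CO)=[CH:3]\C>>C[C:8](=O)[CH:3](C)[C:2](CO)=[O:1]`.

Read the left side to begin with. O1 joins C2 to the acetyl carbon C8, and C8 also carries a methyl group and a carbonyl oxygen. C2 bears a hydroxymethyl group and is doubly bonded to C3, which carries a methyl group and one hydrogen. Now read the right side. C8 sits on C3, and O1 is bound to C2 alone. So C3-C8 forms and C8-O1 breaks, while C2-O1 rises to a double bond and C3-C2 drops to a single bond. Four atoms do all of this, C8, O1, C2 and C3, and at the transition state they form a ring of four atoms.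

What would you make of that, with nothing but the drawing? The forecaster judged that this four-centre transfer would be costly. It reasoned that the acetyl carbonyl would lose its conjugation with O1 as that bond lengthened. It argued that no polar medium or catalyst would be there to stabilise the charge separation. The forecaster reasoned that a moderately downhill reaction should put the transition state roughly midway between the two ends. It pictured the forming C3-C8 bond as still long at that point. It expected the breaking C8-O1 bond to be stretched beyond its normal length already.

Now turn to the calculation, and begin with the geometry. The structure that links the two ends has a single imaginary frequency of 595i cm-1. Which bonds move in it? C3-C8 makes up 45% of the stretching of the two forming and breaking bonds in the imaginary mode, and C8-O1 makes up 55% of the stretching of the two forming and breaking bonds in the imaginary mode. And the path as a whole? The path has a single stage.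

How long is the bond that has to break? The calculation has C8-O1 measuring 1.38 Å at the reactant end of the path and next C8-O1 measuring 1.86 Å at the transition state. The forecast of 1.92 Å for C8-O1 was 0.06 Å too long, which counts as a hit.

And the bond that has to form? The optimised structure has C3-C8 measuring 2.16 Å. The forecast of 2.10 Å for C3-C8 was 0.06 Å too short, which counts as a hit. For comparison, the path finishes with C3-C8 measuring 1.55 Å at the product end of the path.

Energies come next, and you need their convention: unless something else is named, an energy here is an electronic energy at M06-2X/def2-TZVP on geometries from B3LYP-D3(BJ)/def2-SVP in the gas phase, and a barrier is counted from the minimum at the reactant end of the path. So how high is the climb? The calculation arrives at a barrier of 48.6 kcal/mol in electronic energy above the minimum at the reactant end of the path at M06-2X/def2-TZVP//B3LYP-D3(BJ)/def2-SVP in the gas phase. The blind forecast of 38.0 kcal/mol for the barrier in electronic energy above the minimum at the reactant end of the path at M06-2X/def2-TZVP//B3LYP-D3(BJ)/def2-SVP in the gas phase was 10.6 kcal/mol too low. And the balance of the whole step? The same path carries a -4.6 kcal/mol reaction energy in electronic energy between the minima at the two ends of the path at M06-2X/def2-TZVP//B3LYP-D3(BJ)/def2-SVP in the gas phase.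

Now the atoms and the bonds. For what comes now, the bond orders are of Wiberg's kind, in the IAO basis and the charges are IAO charges, at B3LYP-D3(BJ)/def2-SVP. Start with the acetyl carbon C8, which has a charge of 0.52 e on C8 at the reactant end of the path and next a charge of 0.47 e on C8 at the transition state. O1 has a charge of -0.33 e on O1 at the reactant end of the path and next a charge of -0.46 e on O1 at the transition state. C3 shows a charge of -0.16 e on C3 at the reactant end of the path and next a charge of -0.26 e on C3 at the transition state.

The two bonds that form and break show C3-C8 with a bond order of 0.34 and C8-O1 with a bond order of 0.40. The other pair shows C2-O1 with a bond order of 1.34 and C3-C2 with a bond order of 1.35. How far has each of the first pair come? C3-C8 has made 35% of its change in bond order, and C8-O1 has made 61% of its change in bond order. At the transition state, C3-C8 is less advanced than C8-O1. The two forming and breaking bonds have made 48% of their change in bond order on average at the transition state. The blind forecast that the transition state would be central holds: this is a central transition state.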